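Start with what sits on the reacting atoms in `c1ccc(O[C:4]([O:5][CH2:2][CH:9]=[CH2:7])=[CH2:3])cc1`. C4 carries the phenoxy group, a phenyl ring on an oxygen, and that is the one substituent on any reacting atom. C4 also holds O5 by a single bond and C3 by a double bond. C3 is a bare methylene end with two hydrogens. O5 links C4 to C2, the methylene group that starts the allyl group. C2 is bonded to C9, which has one hydrogen, and C9 is double-bonded to C7, a second bare methylene end. So the reacting chain runs C3, C4, O5, C2, C9, C7, with a double bond at each end, and the phenoxy group is a branch on C4. Its oxygen is a different atom from O5.

In the reaction the two ends of that chain meet: C3-C7 forms, a new carbon-carbon bond, and in the same step O5-C2 breaks. C4-O5 rises to a double bond, and C2-C9 rises to a double bond. C3-C4 drops to a single bond, and C9-C7 drops to a single bond. At the transition state the six atoms of the chain form a ring, and that ring is a boat.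

The product is `[CH2:2]=[CH:9][CH2:7][CH2:3][C:4](=[O:5])Oc1ccccc1`. C4 is now a carbonyl carbon with O5 as its carbonyl oxygen, and it keeps the phenoxy group, so this is a phenyl ester. C3 is now a methylene group between C4 and C7. C7 is a methylene group too, bonded to C3 and C9. C9 keeps its one hydrogen, and C2 is the methylene end of the new double bond. Read from the carbonyl, the chain is C4, C3, C7, C9, C2: five carbons, with the double bond at the end. The allyl group has moved from O5 to C3, now attached through C7, and C2, once bonded to oxygen, is its free end.

This reaction's class has a card, which rests on 45 reactions of our own computing; each is, as drawn, a Claisen-type [3,3]-sigmatropic rearrangement of an allyl vinyl or allyl aryl ether, sulfide or amine, and has a path that joins its two ends; all of them are computed here along the path that passes through a boat-shaped saddle point, and start from an allyl vinyl ether with at most one group, at position 2. At ωB97M-V/def2-TZVP//B3LYP-D3(BJ)/def2-SVP in the gas phase, all energies are electronic; a barrier counts from the minimum at the reactant end of the path. Eight of ten barriers of the card lie between 26.7 kcal/mol and 35.8 kcal/mol; the median is 33.2 kcal/mol. How far such an estimate carries, the members show: left out in turn and given the median of the others, they are missed by 2.0 kcal/mol on the mean; for 62% of them the estimate lies within two kcal/mol. The card's estimate for this reaction, made without it, comes to 33.2 kcal/mol. The calculation gives a barrier of 26.1 kcal/mol. Against the card's middle eight tenths this barrier lies under the span's lower end. The estimate missed by 7.1 kcal/mol, too high; that is larger than the card's mean error of 2.0 kcal/mol. At the saddle point, for C3-C7 eight of ten of the card's reactions have 2.39 Å to 2.53 Å, the card estimates 2.40 Å, and the calculation gives 2.55 Å; for O5-C2 eight of ten of the card's reactions have 1.92 Å to 1.97 Å, the card estimates 1.94 Å, and the calculation gives 1.91 Å. By how far its bonds have changed, this is an early transition state.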